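Rings first, and then your question of what it takes to turn these amides. In `c1(O[CH2:6][C:2]([N:5]([c:3]2c(Br)cccc2)[CH3:4])=[O:1])c(C)c(C(F)(F)F)no1`, molecule A, an isoxazole ring carrying methyl and trifluoromethyl groups is joined through an ether oxygen to the methylene carbon C6, which is bonded to the carbonyl carbon C2, and N5 links that carbonyl to a bromophenyl ring at C3. In `[N:12]([c:11]1ncc(cc1)-c1ccccc1)([CH3:8])[C:10](=[O:9])[c:7]1nccnc1`, molecule B, a phenyl ring sits on a pyridine ring, the pyridine carbon C11 bears N12, and the carbonyl carbon C10 joins N12 to a pyrazine ring at C7.

The step, each time, is a turn around the carbon-nitrogen bond in an N-aryl amide. The moving parts are alike in this way: each nitrogen carries a methyl group and an aromatic ring, and each carbonyl carbon holds its oxygen. They differ in the neighbours. On the carbonyl side, molecule A has the methylene carbon C6 and molecule B has the ring carbon C7. On the nitrogen side, molecule A has a benzene ring with bromine on the carbon beside C3, and molecule B has a pyridine ring with its nitrogen beside C11.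

Behind both energies and geometries stands OrbMol v2 (a neural network potential). Now follow molecule A through its turn, keeping your eye on the carbonyl oxygen. In the starting form C4 of molecule A stands on the side of O1, and in the final form C3 does. C2-N5 of molecule A reads 1.43 Å at the top of the barrier, against 1.36 Å in the starting form and 1.37 Å in the final form. The group joined through C6-C2 of molecule A turns as well, and N5-C3 of molecule A turns as well on the way. Gas-phase electronic energy is meant, measured from the starting form. The path crosses a saddle point 17.1 kcal/mol above the start for molecule A. A single starting conformer stands behind each barrier. The end of molecule A lies 5.9 kcal/mol above the start. OrbMol v2 was trained to match ωB97M-V with def2-TZVPD.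

Now read molecule B the same way. In the starting form C8 of molecule B stands on the side of O9, and in the final form C11 does. C10-N12 of molecule B goes from 1.37 Å in the starting form to 1.43 Å at the top of the barrier and to 1.37 Å in the final form. The group joined through C10-C7 of molecule B turns as well, and a turn about N12-C11 of molecule B comes with the motion. The summit here is a barrier of 10.5 kcal/mol for molecule B. Each molecule has one computed saddle point here, and others may exist. Counted from the start, the final form of molecule B is 6.3 kcal/mol higher.

Molecule B passes over a barrier 6.6 kcal/mol lower than that of molecule A. Set the drawings side by side again: bromine sits on the ring at N5 in molecule A, and a ring nitrogen sits beside C11 in molecule B. These are different molecules, so a gap in barrier need not come from the axis alone.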